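Take `N[C:7](O)([OH:2])[C:8](O)=[CH2:3]>>N[C@@:7]1(O)[CH2:3][C:8]1(O)[OH:2]`, and begin with the bonds: C7-C3 and C8-O2 have to be made, C7-O2 has to be broken, and C8-C3 drops to a single bond. The steps classed with this one are steps that start from one molecule, taken from a public data set and computed anew; they share one pattern of bonds with it: a carbon-carbon bond forms, a carbon-oxygen bond forms, a carbon-oxygen bond breaks and a carbon-carbon double bond becomes a single bond. The class takes in which changing bonds share an atom and leaves out all else in a structure; in size the members go up to 10 non-hydrogen atoms.

What are you looking at in the reactant? It is an open chain of three carbons with an enol at one end: C8 carries a hydroxyl group and is double-bonded to C3, a terminal methylene end. C7, bonded to C8, carries an amino group and two hydroxyl groups, and the oxygen of one of those hydroxyl groups is O2. Where does O2 end up? It stands on C7 in the reactant and on C8 in the product, and those two carbons are directly bonded. What is new in the product? It is a cyclopropane, a three-membered carbon ring with C3 as its methylene corner. C7 bears the amino group and one hydroxyl group, and C8 bears two hydroxyl groups. The drawing also gives C7 a defined configuration in the product. And at the saddle point? There the reacting atoms form a ring of four atoms.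

Gas phase, electronic energies, barriers from the minimum at the reactant end of the path; the geometries come from B3LYP-D3(BJ)/def2-SVP. This step's barrier is 52.3 kcal/mol at B3LYP/def2-SVP and 52.2 kcal/mol at B3LYP-D3(BJ)/def2-SVP: it moves by -0.1 kcal/mol. In its class, 125 steps computed alike, the same change comes to -0.6 kcal/mol in the median and to between -1.5 kcal/mol and +0.1 kcal/mol in eight of ten: this step lies inside that span. The class's median move, -0.6 kcal/mol, is smaller than the allowance, so it is the allowance that counts; the barrier at B3LYP-D3(BJ)/def2-SVP of a next step computed alike is estimated by its barrier at B3LYP/def2-SVP with the class's median added, give or take 0.9 kcal/mol: in the class itself that held for eight of ten or more of the steps. Taken as it is, this step's barrier at B3LYP/def2-SVP misses the one at B3LYP-D3(BJ)/def2-SVP by 0.1 kcal/mol; adding the median gives 51.7 kcal/mol and leaves 0.5 kcal/mol: within the allowance; here the barrier at B3LYP/def2-SVP taken as it is lies nearer than the sum. The 125 steps counted include this step.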